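`C[C:5](C)=[N+:6]=[N-:4].CO[C:9](C)=[CH2:1]`

Two methyl groups sit on C5, and a methyl and a methoxy group sit on C9, in the step drawn as `C[C:5](C)=[N+:6]=[N-:4].CO[C:9](C)=[CH2:1]>>CO[C@:9]1(C)[N:4]=[N:6][C:5](C)(C)[CH2:1]1`. As drawn, from left to right, this step is a 1,3-dipolar cycloaddition of a diazo compound to an alkene. The left side holds two molecules. The diazo compound `C[C:5](C)=[N+:6]=[N-:4]` is a chain of C5, N6 and N4, drawn with double bonds along it, a positive formal charge on N6 and a negative formal charge on N4. The alkene `[CH2:1]=[C:9](C)OC` is an enol ether: its double bond C1-C9 joins the terminal methylene carbon C1 to C9, the carbon that bears the oxygen. The right side holds one molecule, `CO[C@@:9]1(C)[CH2:1][C:5](C)(C)[N:6]=[N:4]1`, a five-membered ring of C9, N4, N6, C5 and C1 that carries no formal charge. C5-C1 forms between the carbon of the diazo compound and the methylene end of the alkene. N4-C9 forms between the terminal nitrogen and the oxygen-bearing carbon. C5-N6 drops to a single bond, and C1-C9 drops to a single bond. The ring's one double bond lies between N4 and N6. C9 now has four different neighbours, namely N4, C1, the methoxy oxygen and the methyl carbon, and the product is drawn with one configuration at that centre. All energies are electronic energies in the gas phase; each reaction energy is taken between the separate, relaxed molecules of the two sides; one set of geometries, optimised at B3LYP-D3(BJ)/def2-SVP, serves both levels. The reaction energy of this step is -35.4 kcal/mol at M06-2X/def2-TZVP, -40.0 kcal/mol at ωB97M-V/def2-TZVP, a shift of -4.6 kcal/mol. Over 719 counted steps of this class, the shift has its median at -4.3 kcal/mol; -4.9 kcal/mol to -3.6 kcal/mol holds eight of ten; this step, one of those counted, lies inside that span. Given a further step of the class, its reaction energy at M06-2X/def2-TZVP less 4.3 kcal/mol stands for the one at ωB97M-V/def2-TZVP, allowing 0.7 kcal/mol (how far that span reaches from its median); the margin is on the shift between the two levels alone, not on how accurate either level is. Applied to this step, the rule turns -35.4 kcal/mol into -39.7 kcal/mol (less 4.3 kcal/mol); the calculation at ωB97M-V/def2-TZVP has -40.0 kcal/mol; the difference, 0.3 kcal/mol, is inside the margin.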